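Which groups sit on or next to the reacting atoms? The labelled reaction is `O=[C:8]1[CH2:5]/[C:6](=C\c2ccoc2)[O:1]1>>O=[C:8]=[CH2:5].C(c1ccoc1)=[C:6]=[O:1]`.

As drawn, from left to right, this step is a [2+2] cycloreversion of a 4-alkylidene beta-lactone to two ketenes.

What does the reactant carry? C5, C6, O1 and C8 form a four-membered ring in `O=[C:8]1[CH2:5]/[C:6](=C\c2ccoc2)[O:1]1`. C6 bears an exocyclic double bond to a methine carbon, and that carbon holds a furan ring, attached at a beta carbon of the furan. C5 is a methylene group bonded to both C6 and C8. C8 is a carbonyl carbon, and O1 is the ring oxygen that links it to C6.

Which bonds change? Two bonds break, C5-C6 and C8-O1. C5-C8 rises to a double bond, and O1-C6 rises to a double bond.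

What comes apart? One product, `[CH2:5]=[C:8]=O`, has C8 as its central carbon and C5 as its methylene end. The other, `[O:1]=[C:6]=Cc1ccoc1`, has C6 as its central carbon, O1 as its oxygen, and a terminal carbon with one hydrogen and the furan ring.

As its zero a barrier has the reactant at its lowest located minimum; no structure was relaxed in a solvent model: each such model acts on the gas-phase geometries as they are; the level is B3LYP-D3(BJ)/def2-SVP throughout, and the kind of energy is electronic. For this step a barrier of 49.2 kcal/mol in the gas phase stands beside one of 44.2 kcal/mol in a conductor-like polarizable continuum model of acetonitrile, a shift of -5.0 kcal/mol with the change of medium. Looking at all 55 counted steps of this class, the same change of medium shifts the barrier by -4.7 kcal/mol in the median, and by -7.1 kcal/mol to -2.9 kcal/mol in eight of ten; this step belongs to those counted and lies within that span. Turning to a further step of this class, the estimate of the barrier in the conductor-like model of acetonitrile is the value in the gas phase less 4.7 kcal/mol; that estimate has a margin of 2.4 kcal/mol (so far does the span reach from its median); the margin speaks of the shift alone and leaves open whether the continuum model is right; the margin of this class is larger than half of its median shift (2.4 kcal/mol against 4.7 kcal/mol): in eight of ten counted steps the barrier shifts the same way, by -7.1 kcal/mol at one end and -2.9 kcal/mol at the other. Worked through for this step, 49.2 kcal/mol less 4.7 kcal/mol equals 44.5 kcal/mol, while the conductor-like model of acetonitrile gives 44.2 kcal/mol, so that 0.3 kcal/mol lies between the two, inside the margin; with nothing taken off the gap would be 5.0 kcal/mol.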